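We start from the reactant as drawn, `[H]/[N:5]=[CH:2]/[C:8](C)(C)[CH:6]1[NH:7][CH:10]1[NH2:9]`: a three-membered ring of two carbons and one nitrogen, an amino group on one ring carbon, and on the other a quaternary carbon with two methyl groups and an aldimine end. The products are `[H]/[N:9]=[CH:10]/[CH:6]=[N:7]\[H]` and `C[C:8](C)=[CH:2][NH2:5]`. N5-H9 forms; H9-N9, C10-N7 and C8-C6 break.

With two molecules leaving, at the product end of the path the product molecules lie side by side in one complex.

The Wiberg bond orders (IAO basis, at B3LYP-D3(BJ)/def2-SVP) of the bonds that change, each at the reactant end of the path, at the transition state and at the product end: N5-H9 0.03, 0.55, 0.91; H9-N9 0.88, 0.35, 0.00; C10-N7 0.95, 0.29, 0.04; C8-C6 0.97, 0.79, 0.01; C10-N9 1.04, 1.64, 1.91; C6-N7 0.98, 1.16, 1.94; C8-C2 0.97, 1.08, 1.72; N5-C2 1.98, 1.70, 1.16.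

C10-N7 is the ring bond between the ring nitrogen and the carbon that carries the amino group, and C8-C6 ties the other ring carbon to the quaternary carbon; among the bonds that form or break the one furthest along at the transition state is C10-N7, which breaks, at 73% of its change in bond order; the one least far along is C8-C6, which breaks, at 18%.

A synchronicity of 1 would mean that the bonds that form or break (N5-H9, H9-N9, C10-N7 and C8-C6) have all gone through the same share of their change in bond order at the transition state; it is 0.78, and the bonds that only change their order are not counted in it.

The IAO charges on the named atoms, at B3LYP-D3(BJ)/def2-SVP, in e, again at the reactant end of the path, the transition state and the product end: H9 0.25, 0.26, 0.25; N9 -0.56, -0.48, -0.42; C10 0.08, 0.03, 0.02; N7 -0.44, -0.65, -0.39; C6 -0.03, 0.01, 0.02; C8 0.02, -0.01, -0.04; C2 0.07, 0.10, -0.05; N5 -0.43, -0.35, -0.48.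

N7 is the ring nitrogen, bonded as drawn to both ring carbons and to one hydrogen, and it ends as an imine nitrogen of the diimine; in the calculation, N7 is more negative at the transition state than at either end of the path: by 0.21 e than at the reactant end, by 0.26 e than at the product end.

Reactant end of the path, transition state, product end: in that order, the sum of the Wiberg orders of the changing bonds that end at one atom: N7 (C10-N7 and C6-N7): 1.93, 1.45, 1.98, the transition state's the lowest of the three.

Of every 100 named atoms, in the steps computed for this set as this one was, that have two or more changing bonds and are more negative at the transition state than at either end of the path, the sum of these bonds' orders is lowest at the transition state, by 0.10 or more against both ends, in 95, neither lowest nor highest by that much in 5, and highest in 0; N7 is one of the 95 with the lowest sum at the transition state.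

For the whole event, with H9 passing from the amino nitrogen to the imine nitrogen across a ring of eight reacting atoms, we write on the board what the calculation gives, a barrier of 50.6 kcal/mol in electronic energy above the minimum at the reactant end of the path at ωB97M-V/def2-TZVP//B3LYP-D3(BJ)/def2-SVP in the gas phase.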